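Start with the groups on the reacting atoms. In `COC(=O)[C:7](C)=[N+:9]=[N-:2]` the carbon C7 carries a methyl group and a methyl ester group, and it is bound to N9, which has a formal positive charge; the chain ends in N2, which has a formal negative charge. In `CCCC[C:4]#[CH:1]` the end carbon C1 bears one hydrogen, and its neighbour C4 bears a butyl chain.

What do these two molecules become? The reaction as drawn is `COC(=O)[C:7](C)=[N+:9]=[N-:2].CCCC[C:4]#[CH:1]>>CCCC[C:4]1=[CH:1][N:2]=[N:9][C@:7]1(C)C(=O)OC`. Two new bonds form, C7-C4 and N2-C1, and a five-membered ring closes. C7-N9 drops to a single bond, and C4-C1, triple on the left, stands double on the right. The methyl and ester groups stay on C7, and the butyl chain stays on C4.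

The step drawn here, read from left to right, is a 1,3-dipolar cycloaddition of a diazo compound to an alkyne.

What does the saddle point look like? There the reacting atoms C7, N9, N2, C1 and C4 form a ring of five atoms, and the ester carbonyl group is s-trans to the C7-N9 bond. The saddle point and the minima on both sides were optimised at B3LYP-D3(BJ)/def2-SVP. Every other level named below is a single point on those geometries.

How high is the barrier at the level of the geometries, and what does the whole step release? Here the level is B3LYP-D3(BJ)/def2-SVP in the gas phase, energies are told in electronic energy and a barrier is measured from the separated molecules, save where something else is named. The calculation finds a 13.0 kcal/mol barrier in electronic energy above the separated molecules at B3LYP-D3(BJ)/def2-SVP in the gas phase. For the whole step there is a reaction energy of -47.5 kcal/mol in electronic energy between the separate, relaxed molecules of the two sides at B3LYP-D3(BJ)/def2-SVP in the gas phase.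

What happens to these numbers when only the basis set is changed, to that of B3LYP-D3(BJ)/6-31G(d)? The step now has an 11.6 kcal/mol barrier in electronic energy above the separated molecules at B3LYP-D3(BJ)/6-31G(d)//B3LYP-D3(BJ)/def2-SVP in the gas phase. Its two sides are separated by a reaction energy of -50.9 kcal/mol in electronic energy between the separate, relaxed molecules of the two sides at B3LYP-D3(BJ)/6-31G(d)//B3LYP-D3(BJ)/def2-SVP in the gas phase. With B3LYP-D3(BJ)/def2-SVP as the reference, B3LYP-D3(BJ)/6-31G(d)//B3LYP-D3(BJ)/def2-SVP gives a barrier, counted from the separated molecules, that is 1.4 kcal/mol lower, in electronic energy in the gas phase.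

And with the same basis set at B3LYP/6-31G(d)? This single point yields a 22.2 kcal/mol barrier in electronic energy above the separated molecules at B3LYP/6-31G(d)//B3LYP-D3(BJ)/def2-SVP in the gas phase. For the whole step it yields a reaction energy of -39.8 kcal/mol in electronic energy between the separate, relaxed molecules of the two sides at B3LYP/6-31G(d)//B3LYP-D3(BJ)/def2-SVP in the gas phase. With B3LYP-D3(BJ)/def2-SVP as the reference, B3LYP/6-31G(d)//B3LYP-D3(BJ)/def2-SVP gives a barrier, counted from the separated molecules, that is 9.2 kcal/mol higher, in electronic energy in the gas phase.

One more functional remains, with a basis set of its own: what does ωB97M-V/def2-TZVP say of this saddle point? Here the step has a 17.9 kcal/mol barrier in electronic energy above the separated molecules at ωB97M-V/def2-TZVP//B3LYP-D3(BJ)/def2-SVP in the gas phase. Its two sides are separated by a reaction energy of -49.7 kcal/mol in electronic energy between the separate, relaxed molecules of the two sides at ωB97M-V/def2-TZVP//B3LYP-D3(BJ)/def2-SVP in the gas phase. With B3LYP-D3(BJ)/def2-SVP as the reference, ωB97M-V/def2-TZVP//B3LYP-D3(BJ)/def2-SVP gives a barrier, counted from the separated molecules, that is 4.9 kcal/mol higher, in electronic energy in the gas phase.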